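Start with the drawing, the way you would size up two substrates before choosing one. The aldehyde `O=CCc1ccco1` has its carbonyl carbon joined to a methylene group, and that methylene carries a 2-furyl ring. Its partner is methanol, `CO`. The whole step is drawn as `[CH3:2][OH:8].c1coc(C[CH:9]=[O:3])c1>>[CH2:2]=[O:8].c1coc(C[CH2:9][OH:3])c1`. Methanol hands H2 from C2 to C9 and H8 from O8 to O3. Two bonds form, H2-C9 and H8-O3, and two break, H2-C2 and O8-H8. C2-O8 rises to a double bond and C9-O3 drops to a single bond. What comes out is formaldehyde, `C=O`, and the alcohol `OCCc1ccco1`.

The second member is the same reaction on `[O:3]=[CH:9]Cc1ccoc1`, with a 3-furyl ring on the methylene. The change stands on no reacting atom and on no atom next to one: the methylene carbon lies between C9 and the ring.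

From the structures, one would expect that methylene to block direct conjugation between the ring and C9. The forecaster reasoned that a 2-furyl carbon next to the ring oxygen would be somewhat more electron-poor than a 3-furyl carbon. That should make the 2-furyl aldehyde marginally more electrophilic. The forecaster also thought that the 2-furyl attachment would donate more strongly through the pi system, which would offset part of this. Through one saturated carbon, both effects should be heavily damped. The forecaster expected practically equal barriers, with the 2-furyl member slightly below the 3-furyl member.

Energies are given in electronic energy at ωB97M-V/def2-TZVP//B3LYP-D3(BJ)/def2-SVP in the gas phase and a barrier is counted from the separated molecules, unless something else is named. The blind forecast that the two barriers would come out about the same does not hold: the barrier in electronic energy above the separated molecules at ωB97M-V/def2-TZVP//B3LYP-D3(BJ)/def2-SVP in the gas phase for the 3-furyl member, 30.3 kcal/mol, is higher than that for the 2-furyl member, 28.7 kcal/mol. On the size of the gap, the blind forecast of 0.3 kcal/mol for the gap between the two barriers in electronic energy above the separated molecules at ωB97M-V/def2-TZVP//B3LYP-D3(BJ)/def2-SVP in the gas phase came out 1.3 kcal/mol too small. In the calculation, the barrier in electronic energy above the separated molecules at ωB97M-V/def2-TZVP//B3LYP-D3(BJ)/def2-SVP in the gas phase of the 2-furyl member lies 1.6 kcal/mol below that of the 3-furyl member.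

Now the two transition states, bond by bond. By bond order is meant the Wiberg bond order in the IAO basis, at B3LYP-D3(BJ)/def2-SVP. C9 is the reacting carbon joined to the ring-bearing methylene, and H2-C9 is the bond to ask about, then H8-O3, H2-C2 and O8-H8. The two members are about the same in the mean share of their change in bond order that the four forming and breaking bonds have made, the share of its change in bond order that H2-C9 has made, the share of its change in bond order that H8-O3 has made, the share of its change in bond order that H2-C2 has made, the share of its change in bond order that O8-H8 has made and the synchronicity, all at the transition state. Within each member, the four bonds compare as follows: at the transition state of the 2-furyl member, H2-C9, H8-O3, H2-C2 and O8-H8 are about equally far along, and at the transition state of the 3-furyl member, H2-C9, H8-O3, H2-C2 and O8-H8 are about equally far along. As for the place of the saddle point on the path, the transition state is central in both members.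

Next, the end of the step, with formaldehyde and the alcohol apart: the reaction energy in electronic energy between the separate, relaxed molecules of the two sides at ωB97M-V/def2-TZVP//B3LYP-D3(BJ)/def2-SVP in the gas phase for the 3-furyl member, 3.4 kcal/mol, and that for the 2-furyl member, 2.6 kcal/mol, are about the same. Last, the barriers once more, from the geometry's own level: the barrier in electronic energy above the separated molecules at B3LYP-D3(BJ)/def2-SVP in the gas phase for the 3-furyl member, 21.3 kcal/mol, and that for the 2-furyl member, 20.4 kcal/mol, are about the same.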